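Student: In `C/[CH:3]=[C-:5]/[NH+:8]=[C:4](\C)O>>C[C:3]#[C:5][NH:8][CH:4](C)O`, how does the hydrogen get from one carbon to the other, and how high is the climb?

Start with what is drawn. In `C/[CH:3]=[C-:5]/[NH+:8]=[C:4](\C)O`, C3 carries a methyl group and H3 and is doubly bonded to C5, which bears the formal negative charge. C5 is joined to N8, the positively charged nitrogen, and N8 is doubly bonded to C4. C4 carries a methyl group and a hydroxyl group. In `C[C:3]#[C:5][NH:8][CH:4](C)O` both formal charges are gone. Two bonds are at stake: C3-H3 breaks and C4-H3 forms. The atoms H3, C3, C5, N8 and C4 make up a ring of five at the transition state.

What would one say from the structures alone? The forecaster reasoned that the step removes the separation of charge and should therefore release much energy. It reasoned that the five-membered arrangement would force a bent path for H3 and should cost something. The forecaster thought that the hydroxyl and methyl groups on C4 would blunt that carbon as a landing place for a hydride-like H3. Weighing that cost against the driving force, it expected a middling barrier. The forecaster concluded that the transition state should come early, with the old bond to H3 stretched only somewhat and the new one still long. It inferred that the breaking bond would have moved further in bond order than the forming one.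

Now the geometry of the saddle point. The calculation gives 1.52 Å for C4-H3 and 1.40 Å for C3-H3 at the transition state. On the forming bond, the forecast of 1.50 Å for C4-H3 came out 0.02 Å too short, which counts as a hit. On the breaking bond, the forecast of 1.30 Å for C3-H3 came out 0.10 Å too short, which counts as a hit.

How far has each bond come? A convention is needed here: the charges are IAO charges and the bond orders are of Wiberg's kind, in the IAO basis, at B3LYP-D3(BJ)/def2-SVP. By that count, C3-H3 has covered 49% of the way to its product bond order at the transition state, and C4-H3 has covered 46% of the way to its product bond order. On the comparison of the two, the blind forecast that C3-H3 would be further along than C4-H3 at the transition state does not hold: at the transition state, C3-H3 and C4-H3 are about equally far along. As to its place on the path, this is a central transition state.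

That leaves the height. For what comes next, energies are given in electronic energy at ωB97M-V/def2-TZVP//B3LYP-D3(BJ)/def2-SVP in the gas phase, unless something else is named, and a barrier is counted from the minimum at the reactant end of the path. The calculation gives a barrier in electronic energy above the minimum at the reactant end of the path at ωB97M-V/def2-TZVP//B3LYP-D3(BJ)/def2-SVP in the gas phase that comes to 31.2 kcal/mol. The step ends with a reaction energy in electronic energy between the minima at the two ends of the path at ωB97M-V/def2-TZVP//B3LYP-D3(BJ)/def2-SVP in the gas phase that comes to -28.1 kcal/mol. On the climb, the blind forecast of 24.0 kcal/mol for the barrier in electronic energy above the minimum at the reactant end of the path at ωB97M-V/def2-TZVP//B3LYP-D3(BJ)/def2-SVP in the gas phase came out 7.2 kcal/mol too low.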